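`[CoH:6]<-1(<-[C-:4]#[O+])(<-[CH:1](=[CH2:3]1)[C@@](C)(/C=C/c1ccc2oc([nH]c2c1)=S)CCC=C(C)C)(<-[C-]#[O+])<-[P:5](c1ccccc1)(C)C`

On both sides of the step Co6 stays bonded to C1, and C1 keeps its quaternary carbon, which carries a methyl group, a styryl arm ending in a benzoxazole thione and a chain ending in a trisubstituted alkene. The step reads `[CoH:6]<-1(<-[C-:4]#[O+])(<-[CH:1](=[CH2:3]1)[C@@](C)(/C=C/c1ccc2oc([nH]c2c1)=S)CCC=C(C)C)(<-[C-]#[O+])<-[P:5](c1ccccc1)(C)C>>[Co:6](<-[P:5](C)(c1ccccc1)C)(<-[C-]#[O+])([C@H:1]([CH3:3])[C@@](C)(/C=C/c1ccc2c([nH]c(o2)=S)c1)CCC=C(C)C)<-[C-:4]#[O+]`. What happens here is a hydride shift from cobalt to the end carbon of a bound alkene. In the starting complex Co6 bears dimethylphenylphosphine and two carbon monoxide ligands. Both geometries and energies are those of a neural network potential, OrbMol v2; OrbMol v2 aims to copy ωB97M-V/def2-TZVPD, and a small network trained at that level on like steps corrected geometries and energies alike. All three points were calculated with paired spins, as a singlet.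

The forecaster had the drawing, the kind of step, the method and a note on the starting form, but no number. The forecaster judged that the shape around the metal left H6 out of line with the C1-C3 axis, so that the alkene had to turn before C3 could reach H6. It reasoned that much of the barrier would go to that rotation and to distorting the ligand set, and only part of it to the hydrogen transfer itself. It expected the phosphine beside H6 to make the hydride more hydridic, which would help, while its bulk crowded the turning alkene. It judged that the congested carbon C1 stayed on cobalt in this direction of insertion, so that strain would grow as the alkyl formed and lift the barrier above that of a simple alkene. It gave little weight to the remote heterocycle and reasoned that the neutral complex had no charge to sharpen the process. It set all this against the ease of cobalt hydride insertions, in which the metal weakens the alkene and the hydride migrates with little bond cleavage. It pictured a fairly early, three-centred saddle point, with the metal still strongly attached to H6 and C3-H6 well short of a finished bond.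

Energies are gas-phase electronic energy, counted from the first minimum. The forward step carries an activation barrier of 11.7 kcal/mol. The barrier rests on one initial conformer. The guess for the barrier, 14.0 kcal/mol, lay 2.3 kcal/mol too high. The end lies at -0.1 kcal/mol against the start, which counts as level. Electronic energies contain no zero-point energy, while a hydrogen moves in this step.

C3-H6 forms, and Co6-H6 and Co6-C3 pass into an agostic contact. Though it is not drawn, at the end H6 and C3 are still held by Co6, an agostic contact. Around the moving hydrogen the lengths run as follows. At the saddle point C3-H6 is 1.64 Å, in the product form 1.17 Å. The guess for C3-H6 in the transition structure, 1.66 Å, turned out 0.02 Å too long. Co6-H6 stands at 1.48 Å in the transition structure, against 1.47 Å in the reactant form and 1.73 Å in the product form. The guess for Co6-H6 at the transition state, 1.54 Å, ended up 0.06 Å too long. The angle Co6-H6-C3 measures 83° in the transition structure. The alkene and the metal's other contacts complete the picture. In the reactant form Co6-C3 is 2.05 Å, at the saddle point 2.08 Å, in the product form 2.19 Å. At the saddle point C1-C3 reads 1.41 Å; it is 1.40 Å in the reactant form and 1.50 Å in the product form. At the saddle point Co6-C1 is 2.06 Å, in the product form 1.96 Å. Co6-C4 is 1.80 Å in the reactant form, 1.77 Å in the transition structure and 1.75 Å in the product form. The alkene starts turned across the bond from Co6 to H6 and has not fully lined up at the transition state. On Co6, P5 starts beside H6, and at the end it still stands beside H6. Forms with the ligands rearranged were not computed. No other reactive group of the molecule was examined. The calculation did not choose which carbon ends on cobalt; the drawing set it.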